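How far along its path does the saddle point lie when this phenyl-bearing pyrone meets acetylene, and does the step go with its class?

Begin with what sits on the reacting atoms, as drawn: `O=c1o[cH:1][c:6](-c2ccccc2)[cH:9][cH:7]1.[CH:8]#[CH:3]>>O=C1O[C@H:1]2[C:6](c3ccccc3)=[CH:9][C@@H:7]1[CH:8]=[CH:3]2`. On the left stand the pyrone `O=c1[cH:7][cH:9][c:6](-c2ccccc2)[cH:1]o1` and the alkyne `[CH:8]#[CH:3]`. C1 carries one hydrogen and is bonded to the ring oxygen. C6, right beside C1, carries the phenyl group. C9 carries one hydrogen. C7 carries one hydrogen and is bonded to the carbonyl carbon. On the alkyne, C3 and C8 each carry one hydrogen and no other group. So the two ends of the pyrone's reacting stretch differ in their neighbours: the ring oxygen stands on C1, and the carbonyl carbon stands on C7.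

The step drawn here, read from left to right, is a Diels-Alder reaction of a 2-pyrone with an alkyne.

Now take it slowly, atom by atom, with the product `O=C1O[C@@H:1]2[CH:3]=[CH:8][C@H:7]1[CH:9]=[C:6]2c1ccccc1` in view. Read around the pyrone from the ring oxygen: C1, C6, C9, C7, then the carbonyl carbon, which closes back onto that oxygen. The pyrone is a six-membered ring of five carbons and one oxygen, and its carbonyl group stays in place through the step.

Two bonds form. C7-C8 joins one end of the pyrone's stretch to one alkyne carbon, and C1-C3 joins the other end to the other alkyne carbon. No bond is drawn as breaking.

Inside the pyrone ring, the bonds rearrange. C6-C1 drops to a single bond, C7-C9 drops to a single bond, and C9-C6 rises to a double bond. The phenyl group therefore stands on a carbon of a drawn double bond in the product, and C9 keeps its hydrogen on the other end of that double bond. On the alkyne side, the triple bond C8-C3 becomes a double bond, and each of its carbons keeps its hydrogen.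

The product is a bicycle. C1 and C7 each hold one hydrogen and three ring bonds, and three bridges of two atoms each join them: C6 and C9, then C3 and C8, then the ring oxygen and the carbonyl carbon.

At B3LYP-D3(BJ)/def2-SVP in the gas phase: electronic energies, counted from the complex of the two partners; a bond's progress is the share made of its change in Wiberg bond order between the path's two ends. 22.3 kcal/mol is the barrier, -35.6 kcal/mol the reaction energy. The saddle point has C7-C8 at 2.31 Å (bond order 0.30) and C1-C3 at 2.15 Å (bond order 0.37). 33%: so far, on the mean, the two forming bonds have come at the saddle point; over 375 steps of the class, computed alike, the median is 33%, and the middle eight tenths run from 31% to 34%: this step lies at that median. Of these steps the half with a reaction energy of -32.2 kcal/mol or under has its saddle points at a median of 32%, the other half at 34%: in this class the bonds have come less far at the saddle points of the more downhill steps; this step is of the more downhill half. From class to class: of the 167 classes computed alike, the third whose median reaction energies are the most downhill (-107.9 kcal/mol to -35.0 kcal/mol) has its classes' saddle points at a median of 26%, the middle third 39%, the third at the uphill end (-7.8 kcal/mol to +38.4 kcal/mol) 51%; this step's class, at -32.2 kcal/mol, is of the middle third; for related steps textbooks know this direction, the more downhill the earlier the saddle point, as the Hammond postulate. In this step's class the bonds have come within 2 points of the class's median in eight of ten or more of the steps: so much to allow for on a next step of the class; less far the more downhill that next step is.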